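`C/[CH:7]=[C:6](c1ccccc1)/[CH:2]=[CH:1]\[CH3:5]`

Notes to self on this step, starting from the drawing. C7 carries a methyl group and one hydrogen, and it is double-bonded to C6. C6 carries the phenyl ring and is joined to C2. C2 is double-bonded to C1, and C1 carries C5, a methyl carbon that holds H5. So the chain from C5 to C7 runs through C1, C2 and C6: five carbons, with the phenyl ring on the fourth of them counted from C5. The reaction, labels on the reacting atoms: `C/[CH:7]=[C:6](c1ccccc1)/[CH:2]=[CH:1]\[CH3:5]>>C[CH2:7]/[C:6](c1ccccc1)=[CH:2]\[CH:1]=[CH2:5]`.

As drawn, from left to right, this step is a [1,5]-sigmatropic hydrogen shift.

Reading across the arrow, H5 leaves C5 and is bonded to C7 in the product. H5-C5 breaks and H5-C7 forms. C5-C1 rises to a double bond, and C2-C6 rises to a double bond. C1-C2 drops to a single bond, and C6-C7 drops to a single bond. In the product C7 belongs to an ethyl group on C6, C5 is a methylene end on C1, and the phenyl ring still stands on C6. That much the drawing gives; the rest needs the calculation.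

For the energies that come up, unless something else is named, barriers are counted from the minimum at the reactant end of the path and given in electronic energy, in the gas phase, at B3LYP-D3(BJ)/def2-SVP. For the bonds, the charges are IAO charges and the bond orders are of Wiberg's kind, in the IAO basis.

Where does the transition state lie? The transition state comes at 43% of the stretch of the path in which the bonds change. How far have the bond changes come there? Judged by how far the bond changes have come at the transition state, 51% on average (under 40% early, over 60% late), the transition state is central; the per cent of the stretch says where it lies on the way, which is another measure. How high does it stand? The calculation gives a barrier that comes to 34.1 kcal/mol above the minimum at the reactant end of the path, in electronic energy at B3LYP-D3(BJ)/def2-SVP in the gas phase. Beside it stands a barrier that comes to 38.4 kcal/mol above the minimum at the reactant end of the path, in electronic energy at ωB97M-V/def2-TZVP//B3LYP-D3(BJ)/def2-SVP in the gas phase.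

Do H5-C5 and H5-C7 change together or one after the other? Along the path H5-C5 and H5-C7 change together. The path has a single stage.

The atoms to watch past the transition state are H5, C7 and C5. 51% into the stretch of the path in which the bonds change, the electronic energy at B3LYP-D3(BJ)/def2-SVP in the gas phase stands at 31.8 kcal/mol above the minimum at the reactant end of the path; H5-C7 is 1.28 Å long (bond order 0.63), H5-C5 is 1.58 Å long (0.29). C5 is the carbon to keep an eye on next, with C1 beside it. 100% into that stretch the energy stands at 15.3 kcal/mol; H5-C7 is 1.10 Å long (bond order 0.88), H5-C5 is 2.05 Å long (0.05).

The point at 100% of that stretch is not the path's end: its energy stands 12.4 kcal/mol above the minimum at the product end of the path. The step comes with a reaction energy of 2.9 kcal/mol between the minima at the two ends of the path, in electronic energy at B3LYP-D3(BJ)/def2-SVP in the gas phase.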